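Let us begin with what the drawing gives us. One molecule is `C[C:5]#[N+:3][N-:4]c1ccccc1`: a chain of three atoms, C5, N3 and N4, with a methyl group on C5 and a phenyl group on N4. N3 carries the formal plus charge and N4 the formal minus charge. The other molecule is `Br[C:7]#[CH:1]`, a two-carbon triple bond with bromine on C7 and hydrogen on C1. Those are the substituents we have to think with: methyl and phenyl on the ends of the chain, bromine and hydrogen on the ends of the triple bond. The ends of the chain, C5 and N4, must each bond to a carbon of the triple bond. Each carbon can go to either end, and that gives us a fork.

Here is one branch: `C[C:5]#[N+:3][N-:4]c1ccccc1.Br[C:7]#[CH:1]>>C[c:5]1[n:3][n:4](-c2ccccc2)[c:7](Br)[cH:1]1`. C5-C1 forms and N4-C7 forms, and we arrive at `C[c:5]1[cH:1][c:7](Br)[n:4](-c2ccccc2)[n:3]1`. Its name is the substituted carbon at nitrogen path: the carbon bearing bromine ends up bonded to N4. Here is the other branch: `C[C:5]#[N+:3][N-:4]c1ccccc1.Br[C:7]#[CH:1]>>C[c:5]1[n:3][n:4](-c2ccccc2)[cH:1][c:7]1Br`. C5-C7 forms and N4-C1 forms, and we arrive at `C[c:5]1[n:3][n:4](-c2ccccc2)[cH:1][c:7]1Br`. This one is the substituted carbon at carbon path: the carbon bearing bromine ends up bonded to C5. Each product is a five-membered ring carrying a methyl group, a phenyl group and a bromine. The atoms are the same on both branches, and the pairing is what differs.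

Which pairing has the lower barrier? The forecaster reasoned from the structures alone. The forecaster reasoned that C5 would be the electron-poor end of the chain and N4 the electron-rich end. It reasoned that the lone pairs of bromine would push electron density toward C1, and that C1 would be the more nucleophilic alkyne carbon. The forecaster expected that the best orbital match would pair C1 with C5 and C7 with N4. The forecaster argued that bromine near C5 would sit too close to the methyl group, and that the phenyl group on N4 could rotate out of the way. The forecaster expected that the substituted carbon at nitrogen path would have the lower barrier.

Before we write any energy down, unless the sentence names something else, read every energy as electronic energy at ωB97M-V/def2-TZVP on geometries from B3LYP-D3(BJ)/def2-SVP in the gas phase and every barrier as measured from the separated molecules. The blind forecast that the substituted carbon at nitrogen path would have the lower barrier does not hold: the barrier in electronic energy above the separated molecules at ωB97M-V/def2-TZVP//B3LYP-D3(BJ)/def2-SVP in the gas phase on the substituted carbon at nitrogen path, 7.1 kcal/mol, and that on the substituted carbon at carbon path, 6.4 kcal/mol, are about the same.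

Now we walk up to each saddle point and look at the atoms that are coming together. One optimised saddle point has lengths of 2.33 Å for C5-C1 and 2.58 Å for N4-C7 at the transition state of the substituted carbon at nitrogen path. The other has lengths of 2.36 Å for C5-C7 and 2.48 Å for N4-C1 at the transition state of the substituted carbon at carbon path. A note for the board: the bond orders are of Wiberg's kind, in the IAO basis, at B3LYP-D3(BJ)/def2-SVP. How far along is each forming bond at these saddle points? C5-C1 stands at 16% of its change in bond order at the transition state of the substituted carbon at nitrogen path, and N4-C7 stands at 11% of its change in bond order. Turning to the rival branch, C5-C7 stands at 16% of its change in bond order at the transition state of the substituted carbon at carbon path, and N4-C1 stands at 13% of its change in bond order. In the calculation, C5-C7 and N4-C1 are about equally far along at the transition state of the substituted carbon at carbon path. Stepping back from the single bonds, the transition state is early in both paths.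

Putting the two paths side by side, the barrier in electronic energy above the separated molecules at ωB97M-V/def2-TZVP//B3LYP-D3(BJ)/def2-SVP in the gas phase of the substituted carbon at carbon path and that of the substituted carbon at nitrogen path lie 0.7 kcal/mol apart, which counts as about the same. The substituted carbon at carbon path and the substituted carbon at nitrogen path lie too close to name a winner.

Now the product side of each path. The two rings differ in where the bromine stands, on the ring carbon bonded to N4 or on the ring carbon bonded to C5. Between them, the reaction energy in electronic energy between the separate, relaxed molecules of the two sides at ωB97M-V/def2-TZVP//B3LYP-D3(BJ)/def2-SVP in the gas phase on the substituted carbon at nitrogen path, -112.1 kcal/mol, is higher than that on the substituted carbon at carbon path, -115.0 kcal/mol. A second pair of barriers belongs on the board, from the method behind the geometries: the barrier in electronic energy above the separated molecules at B3LYP-D3(BJ)/def2-SVP in the gas phase on the substituted carbon at nitrogen path, 3.6 kcal/mol, and that on the substituted carbon at carbon path, 3.3 kcal/mol, are about the same.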